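`c1ccc[c:2]([NH:1][C:5]([C@:3]2(N([C@H]([C@@H](C(O)=O)C2)c2sccc2)C(c2ccc(C(F)(F)F)cc2)=O)CC(C)C)=[O:7])[cH:4]1`

The quaternary ring carbon C3 and the carbonyl oxygen O7 flank the amide carbon C5, while the phenyl ring, attached through C2, and the hydrogen H1 sit on N1. C3 also bears an isobutyl group and belongs to a saturated nitrogen ring that carries a carboxylic acid and a thienyl group; the ring nitrogen bears a trifluoromethylbenzoyl group. The molecule: `c1ccc[c:2]([NH:1][C:5]([C@:3]2(N([C@H]([C@@H](C(O)=O)C2)c2sccc2)C(c2ccc(C(F)(F)F)cc2)=O)CC(C)C)=[O:7])[cH:4]1`. Read off this drawing, the moving part is C5-N1. No bond forms or breaks: this is a rotation about the bond from carbon to nitrogen in an N-aryl amide. In the first minimum C2 stands on the side of O7, and in the second minimum H1 does. Behind geometries and energies stands OrbMol v2, which is a neural network potential. A blind forecast preceded the calculation; it saw a note on the starting form, the drawing and the kind of step, and no number.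

The forecaster took the first minimum for the usual trans secondary amide, with the aryl ring syn to O7 and H1 pointing back toward the crowded C3, where it probably also reached the carbonyl oxygen of the aroyl group in a hydrogen-bonded ring. It reasoned that rotation broke the donation of the nitrogen lone pair into the carbonyl, though the lone pair could partly shift into the aryl ring once the bond stood perpendicular. That aryl delocalisation, with the competition for the lone pair in the ground state, put an anilide barrier below that of a simple alkyl amide, and the strain that the fully substituted C3 placed on the flat first minimum took it down further, while loss of the internal hydrogen bond pushed the other way. In the second minimum it pictured the aryl ring pressed against C3, its isobutyl group and the ring substituents, twisted out of the amide plane with its conjugation lost and the hydrogen bond gone. Stacking against the aroyl group or new contacts with the acid offered some relief, yet it still judged that form clearly uphill. At the saddle point it had C5-N1 give up its partial double bond and stretch.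

The scale is gas-phase electronic energy, from the first minimum. The calculation returns a climb of 14.8 kcal/mol to the saddle point. The barrier rests on a single initial conformer. Counted from the start, the final form is 6.8 kcal/mol higher, and the same profile holds a barrier of 8.0 kcal/mol for the way back. OrbMol v2 imitates ωB97M-V in def2-TZVPD. The guess for the barrier, 17.0 kcal/mol, turned out 2.2 kcal/mol too high. On end minus start the forecaster gave 6.0 kcal/mol, which is 0.8 kcal/mol too low. C5-N1 passes from 1.36 Å through 1.43 Å in the transition state to 1.37 Å. For the axis at the saddle point the guess, 1.43 Å, equals what was computed. The torsion angle O7-C5-N1-H1 passes from about 175° in the first minimum to 70° at the transition state and to about 5° in the second minimum. At the transition state the torsion angle O7-C5-N1-C2 comes to -66°; it is about 5° in the first minimum and about -150° in the second minimum. At the saddle point C2 and H1 straddle the carbonyl plane and lean toward O7. The angle sum at N1 is 359° in the first minimum, about 345° at the saddle and 357° in the second minimum. N1-C2 turns as well on the way, and the tilt about N1-C2, counted from flat, is about 15° in the first minimum, about 20° at the saddle and about 50° in the second minimum. At the transition state C5-O7 measures 1.20 Å; it is 1.21 Å in the first minimum and 1.21 Å in the second minimum, and C5-C3 keeps the value 1.55 Å from start to end. Only one of the two paths over the top was calculated.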